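Take the bonds in `CCC(=O)C[C@@:3]1([Cl:2])[N:5]=[N:4]1>>CCC(=O)C[C:3][Cl:2].[N:5]#[N:4]`, everyone: C3-N5 and C3-N4 break, and no new bond is drawn between any two atoms. The reactant carries a three-membered ring. Its two carbon-nitrogen bonds are the ones that go, and N5 and N4 leave, still joined to each other, as `N#N`. What stays behind? C3 keeps Cl2 and the methylene of the side chain that leads on to the ketone group, and it ends up in `CCC(=O)C[C]Cl`.

As drawn, from left to right, this step is a loss of dinitrogen from a diazirine to a carbene.

So what do you want to know? How high is the saddle point on this path? And when somebody quotes you a barrier for this step, which barrier is it? One saddle point can be quoted as several numbers, all of them correct, so you need to ask what each one counts.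

For everything that comes now, the level is ωB97M-V/def2-TZVP//B3LYP-D3(BJ)/def2-SVP in the gas phase and the energies are given in electronic energy, unless something else is named; a barrier is counted from the reactant at its lowest located minimum. You begin with the bare electronic energy, and the calculation places the saddle point at a barrier of 35.6 kcal/mol in electronic energy above the reactant at its lowest located minimum at ωB97M-V/def2-TZVP//B3LYP-D3(BJ)/def2-SVP in the gas phase. What happens with zero-point energy included? You then have a barrier of 33.2 kcal/mol in electronic energy with zero-point energy above the reactant at its lowest located minimum at ωB97M-V/def2-TZVP//B3LYP-D3(BJ)/def2-SVP in the gas phase. The next kind is enthalpy, and there you find a barrier of 33.5 kcal/mol in enthalpy above the reactant at its lowest located minimum at ωB97M-V/def2-TZVP//B3LYP-D3(BJ)/def2-SVP in the gas phase. Now take free energy, with every mode treated as harmonic: this step has a barrier of 32.5 kcal/mol in free energy (harmonic, 1 atm) above the reactant at its lowest located minimum at ωB97M-V/def2-TZVP//B3LYP-D3(BJ)/def2-SVP in the gas phase. Does the treatment of the low modes touch that figure? With those modes handled after Grimme, the computed figure is a barrier of 32.6 kcal/mol in free energy (low modes after Grimme, 1 atm) above the reactant at its lowest located minimum at ωB97M-V/def2-TZVP//B3LYP-D3(BJ)/def2-SVP in the gas phase.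

One choice remains. The standard state is the reference concentration at which every dissolved species is taken to stand when a free energy is quoted. Change that reference, and the harmonic treatment comes out as a barrier of 32.5 kcal/mol in free energy (harmonic, 1 M) above the reactant at its lowest located minimum at ωB97M-V/def2-TZVP//B3LYP-D3(BJ)/def2-SVP in the gas phase. On the same footing, the Grimme treatment comes out as a barrier of 32.6 kcal/mol in free energy (low modes after Grimme, 1 M) above the reactant at its lowest located minimum at ωB97M-V/def2-TZVP//B3LYP-D3(BJ)/def2-SVP in the gas phase.

Where does the step lead, once the dinitrogen has gone? The calculation finds an 11.8 kcal/mol reaction energy in electronic energy between the minima at the two ends of the path at B3LYP-D3(BJ)/def2-SVP in the gas phase. The step closes with a 6.7 kcal/mol reaction energy in electronic energy between the minima at the two ends of the path at ωB97M-V/def2-TZVP//B3LYP-D3(BJ)/def2-SVP in the gas phase.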